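`CO[C:9](=[O:8])[N-:3][N+:1]#[C:4]c1ccc(C#N)cc1>>CO[c:9]1[o:8][c:4](-c2ccc(C#N)cc2)[n:1][n:3]1`

`CO[C:9](=[O:8])[N-:3][N+:1]#[C:4]c1ccc(C(F)(F)F)cc1>>CO[c:9]1[o:8][c:4](-c2ccc(C(F)(F)F)cc2)[n:1][n:3]1`

Each of the two reactions drawn here, read from left to right, is a ring closure of an N-acyl nitrile imine to a 1,3,4-oxadiazole.

One change separates the two structures: the para position of the phenyl ring carries a cyano group in the 4-cyanophenyl member and a trifluoromethyl group in the 4-(trifluoromethyl)phenyl member. Everything else is the same atom for atom, so one account of the reacting atoms covers both.

Each reactant is an open chain, neutral overall, with two formal charges. C4 carries the phenyl ring and is triply bonded to N1, which has the formal plus charge. N1 is singly bonded to N3, which has the formal minus charge. N3 is bonded to C9, the carbonyl carbon of a methyl ester, and C9 holds O8 as its carbonyl oxygen alongside a methoxy group.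

One new bond forms, C4-O8, and it closes the ring; no bond breaks. The ring atoms are C4, N1, N3, C9 and O8, five in all. Within that ring, C9-O8 drops to a single bond, N3-C9 rises to a double bond, and C4-N1 is drawn triple in the reactant and double in the product.

C4 gains a bond, and the phenyl carbon attached to it sits next to that reacting atom. The varied group stands further off, on the ring carbon para to that attachment point.

Each product is a neutral oxadiazole with the methoxy group on C9 and the substituted phenyl ring on C4.

One set of geometries, from B3LYP-D3(BJ)/def2-SVP, serves both kinds of energy, and the harmonic frequencies come from there too; the level B3LYP-D3(BJ)/def2-SVP and the gas phase apply to every barrier here; both members' barriers are counted from the reactant at its lowest located minimum; a gap is called only where it is larger than 1.0 kcal/mol; zero-point-corrected means that the zero-point energy of the harmonic vibrations is added to the electronic energy.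

The 4-cyanophenyl member comes to a barrier of 11.1 kcal/mol in electronic energy, the 4-(trifluoromethyl)phenyl member to one of 9.2 kcal/mol: the 4-(trifluoromethyl)phenyl member has the lower barrier, by 1.9 kcal/mol.

In the zero-point-corrected energy the barrier is 10.7 kcal/mol for the 4-cyanophenyl member and 8.9 kcal/mol for the 4-(trifluoromethyl)phenyl member: the 4-(trifluoromethyl)phenyl member has the lower barrier, by 1.8 kcal/mol.

The change from electronic energy to the zero-point-corrected energy moves the 4-cyanophenyl member's barrier by -0.4 kcal/mol and the 4-(trifluoromethyl)phenyl member's by -0.3 kcal/mol; taken as the 4-(trifluoromethyl)phenyl member's barrier less the 4-cyanophenyl member's, the gap is -1.9 kcal/mol in electronic energy and -1.8 kcal/mol in the zero-point-corrected energy, a move of 0.1 kcal/mol.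

Over 56 counted pairs, made of 53 reactions of this class, a gap moves by 0.1 kcal/mol in the median where a barrier moves by 0.4 kcal/mol (sizes alone), and by 0.1 kcal/mol or less in eight pairs of ten; of the 28 pairs whose gap is called in electronic energy, the order in the zero-point-corrected energy is the same in 28, the reverse in none and too close to call in none; this pair is one of those counted.

Turning to a further pair of the class, the gap in electronic energy stands for the gap in the zero-point-corrected energy, give or take 0.1 kcal/mol in eight cases of ten; against a gap's 0.1 kcal/mol, a barrier's own median move is 0.4 kcal/mol: twice as much or more; the 0.1 kcal/mol comes from the spread of the gaps' moves and says nothing of the error of the harmonic treatment.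

The gap of this pair moves by 0.1 kcal/mol, which lies within the 0.1 kcal/mol that covers eight cases of ten; the pair's order holds: the 4-(trifluoromethyl)phenyl member has the lower barrier in electronic energy and in the zero-point-corrected energy.

How often such an estimate holds was counted on some computed cases of the class; for further cases it may hold less often.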